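Take the reaction as drawn and read off the groups around the reacting atoms: `C[SiH:5](C)[O:7]/[CH:4]=[CH:3]\[C:9](C(F)(F)F)=[O:8]>>C[SiH:5](C)[O:8]/[C:9](C(F)(F)F)=[CH:3]\[CH:4]=[O:7]`. As drawn, from left to right, this step is a 1,5-shift of a silyl group between the two oxygens of a silyl enol ether of a 1,3-dicarbonyl compound. What does the silicon carry? Si5 bears two methyl groups and a hydrogen, and its remaining bond goes to O7. O7 sits on C4, which carries one hydrogen and is joined by a double bond to C3. C3 also carries one hydrogen, and its other neighbour is C9. And what sits on C9? You find a trifluoromethyl group and a carbonyl oxygen, O8, so this end of the reactant is a trifluoromethyl ketone. Trace the chain and you pass from O7 through C4, C3 and C9 to O8, with O7 and C9 drawn cis across the C3-C4 double bond.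

Now, which bonds change? The O8-Si5 bond forms and the O7-Si5 bond breaks, and Si5 keeps its two methyl groups and its hydrogen. The C4-O7 bond rises to a double bond, and C4, with its hydrogen, is now the carbon of an aldehyde. The C9-C3 bond rises to a double bond, the O8-C9 bond drops to a single bond, and the C3-C4 bond drops to a single bond. C9 now bears the trifluoromethyl group and the silylated O8, and the product has O8 and C4 drawn cis across the new C9-C3 double bond.

Electronic energies in the gas phase, barriers from the reactant at its lowest located minimum; both levels on geometries from B3LYP-D3(BJ)/def2-SVP. +1.3 kcal/mol: by so much this step's barrier moves from B3LYP-D3(BJ)/def2-SVP, 10.0 kcal/mol, to B3LYP-D3(BJ)/def2-TZVP, 11.3 kcal/mol. Over 96 steps of the class, computed alike, that change has a median of +0.7 kcal/mol; its middle eight tenths run from +0.2 kcal/mol to +1.4 kcal/mol: this step lies inside that span. Add the class's median to a barrier at B3LYP-D3(BJ)/def2-SVP: in eight of ten or more of these steps the sum lay within 0.7 kcal/mol of the barrier at B3LYP-D3(BJ)/def2-TZVP; on a next step of the class allow for as much. For this step the sum is 10.7 kcal/mol and the barrier at B3LYP-D3(BJ)/def2-TZVP 11.3 kcal/mol: 0.6 kcal/mol apart, within the allowance; taken as it is, the barrier at B3LYP-D3(BJ)/def2-SVP misses that at B3LYP-D3(BJ)/def2-TZVP by 1.3 kcal/mol; this step is one of the 96 steps counted.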